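The bonds to be made and broken, called by their atom labels, are read from this drawing: `Br[c:9]1[cH:4][cH:5]o[cH:7]1.COC(=O)[C:8](F)=[CH2:1]>>COC(=O)[C@:8]1(F)[C@@H:7]2O[C@@H:5]([CH:4]=[C:9]2Br)[CH2:1]1`. As drawn, from left to right, this step is a Diels-Alder reaction. Two bonds form, C5-C1 and C7-C8, and the other changes are changes between double and single bonds. The diene is `Br[c:9]1[cH:4][cH:5]o[cH:7]1`, a furan with bromine on C9. Its five-membered ring holds the oxygen, C5, C4, C9 and C7, with C5-C4 and C9-C7 drawn as double bonds. C5 and C7 are the two carbons joined to the oxygen, and each carries one hydrogen. The dienophile is `[CH2:1]=[C:8](F)C(=O)OC`. Its double bond C1-C8 joins a methylene end, C1, to C8, which bears fluorine and the methoxycarbonyl group. C5-C4 drops to a single bond, C9-C7 drops to a single bond, and C1-C8 drops to a single bond. C4-C9 rises to a double bond. The product `COC(=O)[C@@:8]1(F)[CH2:1][C@@H:5]2[CH:4]=[C:9](Br)[C@H:7]1O2` has a new six-membered carbon ring, made of C5, C4, C9, C7, C8 and C1, with the oxygen as a bridge between C5 and C7. C8 now bears fluorine, the ester group, C1 and C7, and bromine sits on the new double bond at C9. The saddle point has the reacting atoms in a ring of six atoms, in the exo arrangement. One level throughout, B3LYP-D3(BJ)/def2-SVP, geometries and harmonic frequencies included; 298.15 K, ideal gases at 1 atm each; in this class two molecules meet at the saddle point; each barrier is taken from the separated molecules. The Gibbs free energy of activation is the electronic barrier plus the changes in zero-point energy and thermal enthalpy, plus the entropy term, which is minus the temperature times the change in entropy. This step has an electronic barrier of 15.8 kcal/mol; in free energy it stands at 30.1 kcal/mol: a correction of +14.3 kcal/mol. Taken alone the entropy term amounts to +13.8 kcal/mol; joining two freely moving molecules into one unit at the saddle point trades translation and rotation for vibration. 3,917 steps of the class are counted: their median correction is +15.0 kcal/mol, and four of five run from +14.2 kcal/mol to +15.8 kcal/mol; this step's correction lies inside that range. Adding 15.0 kcal/mol to the electronic barrier of each of these steps gave the one in free energy to within 0.8 kcal/mol in at least four cases in five: the margin to keep. Here: 30.8 kcal/mol by the sum, 30.1 kcal/mol by the calculation: 0.7 kcal/mol apart, inside the margin.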